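Student: Which bonds have to be made and broken in `CC[n:6]1[n:2][c:5](-c2ccc(Br)cc2)[o:3][c:8]1=O>>CC[N-:6][N+:2]#[C:5]c1ccc(Br)cc1.O=[C:8]=[O:3]`, and what stands on each side?

Tutor: The two bonds that have to break are C5-O3 and N6-C8. The step drawn here, read from left to right, is a loss of carbon dioxide from a 1,3,4-oxadiazol-2(3H)-one to a nitrile imine.

Take the left side. The reactant is one molecule, built on a five-membered ring of two nitrogens, two carbons and one oxygen. Going round it by label, N6 is bonded to N2, N2 to C5, C5 to O3, O3 to C8, and C8 back to N6. N6 carries an ethyl group. C5 carries a benzene ring with a bromine para to the point of attachment. C8 is a carbonyl carbon, joined by a double bond to an oxygen outside the ring.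

No atom gains a new partner: every bond on the right side already joins the same two atoms on the left. Cutting C5-O3 and N6-C8 opens the ring at two places and leaves two separate molecules.

One of them is carbon dioxide, in which C8 holds O3 and the carbonyl oxygen, each by a double bond; C8-O3 gains double-bond character. The other is the open-chain nitrile imine. There C5, having lost O3, is joined to N2 by a triple bond, and N2 bears a formal positive charge. N6, having lost C8, bears a formal negative charge. Each of the two products is neutral overall.

Only the level of the energy changes: the geometries are those of B3LYP-D3(BJ)/def2-SVP; by reaction energy is meant the difference between the separate, relaxed molecules of the two sides; electronic energies in the gas phase are used throughout. This step's reaction energy is 49.9 kcal/mol at B3LYP-D3(BJ)/def2-SVP and 53.4 kcal/mol at ωB97M-V/def2-TZVP; the shift is +3.5 kcal/mol. Over 111 counted steps of this class, the shift has its median at +4.0 kcal/mol; +3.3 kcal/mol to +4.9 kcal/mol holds eight of ten; this step is among those counted and lies inside that span. For a further step of this class, the estimate of the reaction energy at ωB97M-V/def2-TZVP is the value at B3LYP-D3(BJ)/def2-SVP plus 4.0 kcal/mol, usually to within 0.9 kcal/mol (how far the span above reaches from its median); it is the shift's spread that the margin measures: how near either level comes to the true value is another matter. On this step: 49.9 kcal/mol plus 4.0 kcal/mol gives 53.9 kcal/mol, against 53.4 kcal/mol at ωB97M-V/def2-TZVP; 0.5 kcal/mol apart, inside the margin.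

How often such an estimate holds was counted on some computed cases of the class; for further cases it may hold less often.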